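The drawing `O=c1o[cH:3][c:8](C(F)(F)F)[cH:7][cH:9]1.COB(OC)[C:2]#[CH:1]>>COB(OC)[C:2]1=[CH:1][C@@H:3]2OC(=O)[C@H:9]1[CH:7]=[C:8]2C(F)(F)F` places a trifluoromethyl group on C8 of one reactant and a dimethoxyboryl group on C2 of the other. As drawn, from left to right, this step is a Diels-Alder reaction of a 2-pyrone with an alkyne.

The pyrone `O=c1[cH:9][cH:7][c:8](C(F)(F)F)[cH:3]o1` is a six-membered lactone ring. Its ring oxygen is bonded to C3, its carbonyl carbon is bonded to C9, and the chain C3, C8, C7, C9 completes the ring between them. C3, C7 and C9 each bear one hydrogen. The reacting atom C3 therefore has the ring oxygen on one side and the trifluoromethyl-bearing C8 on the other. The reacting atom C9 has the carbonyl carbon on one side and C7 on the other. Written with localised bonds, the ring has double bonds at C8-C3 and C9-C7, joined by the single bond C7-C8.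

The alkyne `[CH:1]#[C:2]B(OC)OC` is terminal: C1 bears a hydrogen, and C2 bears the boron atom with its two methoxy groups. The labels pair C2 with C9 and C1 with C3, so the boron-bearing carbon meets the carbon beside the carbonyl group, and the terminal carbon meets the carbon beside the ring oxygen.

C9-C2 forms and C3-C1 forms. C8-C3 drops to a single bond, and C9-C7 drops to a single bond. C7-C8 rises to a double bond, and the triple bond C2-C1 becomes a double bond.

The product `COB(OC)[C:2]1=[CH:1][C@@H:3]2OC(=O)[C@H:9]1[CH:7]=[C:8]2C(F)(F)F` contains a new six-membered carbon ring, C9, C2, C1, C3, C8, C7, spanned between C3 and C9 by the lactone bridge of ring oxygen and carbonyl carbon. C3 and C9 are now stereocentres, each bearing one hydrogen.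

In this class two molecules meet at the saddle point; level, geometries and harmonic frequencies: B3LYP-D3(BJ)/def2-SVP, gas phase; both barriers count from the separated molecules. Added here is the change in zero-point energy, the energy that a molecule's vibrations keep even at absolute zero. The barrier goes from 13.2 kcal/mol in electronic energy to 14.0 kcal/mol with zero-point energy: by +0.8 kcal/mol. Four in five of 157 counted reactions of the class show a correction from +0.5 kcal/mol to +1.0 kcal/mol, median +0.7 kcal/mol. Among these reactions a correction of +0.7 kcal/mol brought the electronic barrier to the one with zero-point energy, within a margin of 0.3 kcal/mol, in at least four cases in five. This reaction's own sum, 13.9 kcal/mol, misses the computed 14.0 kcal/mol by 0.1 kcal/mol: inside the margin.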